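`O=[C:7]1[CH2:6]/[C:4](=C\OC(F)(F)F)[O:3]1`

Student: When a paper quotes a barrier for this ring opening, how far does the number depend on the level that produced it?

Tutor: Let us begin with the bonds. C6-C4 breaks, and C7-O3 breaks. The two ring bonds that stay, C6-C7 and O3-C4, each rise to a double bond. You can read all of this off the labelled reaction, `O=[C:7]1[CH2:6]/[C:4](=C\OC(F)(F)F)[O:3]1>>O=[C:7]=[CH2:6].FC(F)(F)OC=[C:4]=[O:3]`. The reactant `O=[C:7]1[CH2:6]/[C:4](=C\OC(F)(F)F)[O:3]1` holds a ring of four atoms: O3, C4, C6 and C7. C7 carries a carbonyl oxygen outside the ring, and C4 carries a double bond to a carbon outside the ring that bears the trifluoromethoxy group. Cut the ring at the two bonds named and it falls into two pieces. C6 and C7 leave as `C=C=O`, while O3 and C4 leave with the trifluoromethoxy-bearing carbon as `O=C=COC(F)(F)F`.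

The saddle point of this step, and the minima on both sides of it, were optimised at B3LYP-D3(BJ)/def2-SVP in the gas phase. Every other level you will meet below is a single point on those structures. That leaves your question in a sharper form. What does the step from the geometry's own level to each of the other levels do to the barrier? And how high does the barrier then stand at each of them?

Before any energy, one convention: unless something else is named, an energy here is an electronic energy at B3LYP-D3(BJ)/def2-SVP in the gas phase, and a barrier is counted from the reactant at its lowest located minimum.

Now the shifts, starting with the level whose name differs from the geometry's own only by the missing dispersion term. Here, in electronic energy in the gas phase, the change from B3LYP-D3(BJ)/def2-SVP to B3LYP/def2-SVP//B3LYP-D3(BJ)/def2-SVP raises the barrier, counted from the reactant at its lowest located minimum, by 1.8 kcal/mol. Next we keep the dispersion term in the name and exchange the basis set. For that step, in electronic energy in the gas phase, the change from B3LYP-D3(BJ)/def2-SVP to B3LYP-D3(BJ)/def2-TZVP//B3LYP-D3(BJ)/def2-SVP lowers the barrier, counted from the reactant at its lowest located minimum, by 4.1 kcal/mol. The remaining level keeps this second basis set and carries another functional in its name. For this one, in electronic energy in the gas phase, the change from B3LYP-D3(BJ)/def2-SVP to PBE0-D3(BJ)/def2-TZVP//B3LYP-D3(BJ)/def2-SVP raises the barrier, counted from the reactant at its lowest located minimum, by 1.1 kcal/mol.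

So much for the differences; a paper, however, quotes the barrier itself, always tied to its level. Let us therefore set the four values side by side, with the geometry's own level at the head and the others in the order we have just walked through. For the opening of this four-membered ring into its two fragments, keeping the structures of the saddle point and of the minima on both sides as B3LYP-D3(BJ)/def2-SVP gave them, the barrier in electronic energy above the reactant at its lowest located minimum in the gas phase is 44.1 kcal/mol at B3LYP-D3(BJ)/def2-SVP, 45.9 kcal/mol at B3LYP/def2-SVP, 39.9 kcal/mol at B3LYP-D3(BJ)/def2-TZVP and 45.2 kcal/mol at PBE0-D3(BJ)/def2-TZVP.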